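Student: How does the ring get built in this reaction, `COC(=O)[C:1](C#N)=[N+:2]=[N-:6].COC[C:5](C)=[S:3]>>COC[C@:5]1(C)[N:6]=[N:2][C@@:1](C#N)(C(=O)OC)[S:3]1`?

Tutor: Start with the bonds that have to be made. Two bonds form: C1-S3 and N6-C5. Now read the left side to see which atoms are involved. In the diazo compound, C1 carries the ester group and the cyano group and is doubly bonded to N2. N2 bears the positive formal charge and is doubly bonded to N6, which bears the negative one. In the other molecule, C5 carries a methyl group and a methoxymethyl group and is doubly bonded to S3, the only sulfur atom in the reaction.

Then read the right side. C1-N2 drops to a single bond, and S3-C5 drops to a single bond. The formal charges are gone. S3 now bridges C1 and C5, and N6 is bonded to C5. C1 keeps the ester group and the cyano group, and C5 keeps its methyl and methoxymethyl groups. The ring of the drawn molecule has five atoms: C1, N2, N6, C5 and S3, with a double bond between N2 and N6.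

The step drawn here, read from left to right, is a 1,3-dipolar cycloaddition of a diazo compound to a thiocarbonyl group.

Two things stand open, and the path answers both: where the transition state lies, and how C1-S3 and N6-C5 share out their change. We need two conventions for the walk. Energies are given in electronic energy at B3LYP-D3(BJ)/def2-SVP in the gas phase and a barrier is counted from the complex of the two partners, unless something else is named. The bond orders are of Wiberg's kind, in the IAO basis.

We go from the reactant end toward the product end. Keep your eye on the pair C1 and S3 and on the pair N6 and C5. 26% of the way along the stretch of the path in which the bonds change, the electronic energy at B3LYP-D3(BJ)/def2-SVP in the gas phase lies 14.0 kcal/mol above the complex of the two partners; C1-S3 measures 2.62 Å (bond order 0.14), N6-C5 measures 2.31 Å (0.17).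

Where does the transition state lie? The transition state lies at 45% of the stretch of the path in which the bonds change. The climb to that point comes out as a barrier of 16.6 kcal/mol above the complex of the two partners, in electronic energy at B3LYP-D3(BJ)/def2-SVP in the gas phase. The same climb comes out as a barrier of 19.4 kcal/mol above the complex of the two partners, in electronic energy at ωB97M-V/def2-TZVP//B3LYP-D3(BJ)/def2-SVP in the gas phase.

How far have the two forming bonds come there? The two forming bonds have made 36% of their change in bond order at the transition state, on average: by that measure (under 40% early, over 60% late) it is early; where it lies on the way, in per cent of the stretch, is another measure. Which of them, N6-C5 or C1-S3, has come further at the transition state? N6-C5 and C1-S3 are about equally far along at the transition state.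

Now look again at the pair C1 and S3 and the pair N6 and C5, at the next stop on the path. 51% of the way along the stretch of the path in which the bonds change, the electronic energy at B3LYP-D3(BJ)/def2-SVP in the gas phase lies 16.3 kcal/mol above the complex of the two partners; C1-S3 measures 2.40 Å (bond order 0.39), N6-C5 measures 2.03 Å (0.45).

From the point at 51% of that stretch the energy has 25.2 kcal/mol yet to fall to the minimum at the product end of the path. The step has a reaction energy of -8.9 kcal/mol between the minima at the two ends of the path, in electronic energy at B3LYP-D3(BJ)/def2-SVP in the gas phase.

Do the two forming bonds change together or one after the other? Along the path N6-C5 and C1-S3 change together. Along the path the bonds change in one stage.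

And at what point of the stretch has each of them made half of its change? N6-C5 has made half of its change by 54% of the stretch of the path in which the bonds change, and C1-S3 has made half of its change by 57% of that stretch. On the same geometries the more reliable ωB97M-V/def2-TZVP gives this step a reaction energy of -16.0 kcal/mol.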